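Look at the groups on the reacting atoms in `[CH3:3][OH:8].COC(=O)C[N:7]=[C:5](C)C>>[CH2:3]=[O:8].COC(=O)C[NH:7][CH:5](C)C`: C5 carries two methyl groups, and N7 carries a methylene group, which in turn carries a methyl ester group. The step drawn here, read from left to right, is an uncatalysed transfer of two hydrogens from an alcohol to an imine.

What is the alcohol? It is methanol. C3 bears O8 and three hydrogens, one of them H3, and O8 bears H8. Those two named hydrogens sit on different atoms, one on carbon and one on oxygen, and you should keep them apart from here on.

And the imine? C5 and N7 share the double bond. C5 bears no hydrogen as drawn: its two remaining bonds go to the methyl groups. N7 bears no hydrogen either: its remaining bond goes to the methylene, which stands between N7 and the carbonyl carbon of the ester. No bond of the ester group changes in this step.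

Which bonds have to go? H3-C3 breaks, and O8-H8 breaks. Where do the two hydrogens end up? The pairing is carbon to carbon and oxygen to nitrogen. What is new on the product side? H3-C5 forms, so C5 now bears a hydrogen beside its two methyl groups. H8-N7 forms, and C5-N7 drops to a single bond, so the imine has become a secondary amine. C3-O8 rises to a double bond, so methanol has become formaldehyde, with two hydrogens left on C3.

Gas phase, electronic energies, barriers from the separated molecules; the geometries come from B3LYP-D3(BJ)/def2-SVP. 16.3 kcal/mol at B3LYP-D3(BJ)/def2-SVP, 28.8 kcal/mol at ωB97M-V/def2-TZVP: this step's barrier moves by +12.5 kcal/mol between the two. The class's own record, 62 steps computed alike: a median move of +10.7 kcal/mol, eight of ten from +10.3 kcal/mol to +12.0 kcal/mol: this step lies over the upper end of that span. In eight of ten or more of these steps the class's median, added to the barrier at B3LYP-D3(BJ)/def2-SVP, gave the barrier at ωB97M-V/def2-TZVP to within 1.3 kcal/mol: on a next step of the class computed alike allow for that much. For this step the sum did not come within the allowance: 27.0 kcal/mol, 1.8 kcal/mol from its barrier at ωB97M-V/def2-TZVP; without the median added the miss is 12.5 kcal/mol; this step is itself among the 62 steps counted.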